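Question: how far along its path does the saddle point of the step `CC(C)(C)OC(=O)[C@@:1]1(C)[CH2:6][C:8](=O)[O:7]1>>CC(C)(C)OC(=O)[C:1](C)=[O:7].O=[C:8]=[CH2:6]` lie, how does that go with the reaction energy, and where does this step stand among its like?

Answer: C1 carries a methyl group and a tert-butyl ester group, and the carbonyl carbon of that ester is bonded directly to C1. The tert-butyl group stands on the ester's single-bonded oxygen, two atoms away from C1. The other two neighbours of C1 are C6 and O7, which gives C1 four different substituents and makes it a stereocentre as drawn. C6 is a methylene carbon that bears two hydrogens and is bonded to C1 and C8. C8 is a carbonyl carbon, with its own doubly bonded oxygen, and its other two neighbours are C6 and O7. O7 bears no group of its own and links C1 to C8.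

The reactant `CC(C)(C)OC(=O)[C@@]1(C)CC(=O)O1` is a beta-lactone, a four-membered ring of three carbons and one oxygen. On the right stand two molecules: the carbonyl compound `CC(=O)C(=O)OC(C)(C)C` and the ketene `C=C=O`.

As drawn, from left to right, this step is a [2+2] cycloreversion of a beta-lactone to a ketene and a carbonyl compound.

The account of the step reads straight off the labels. Two bonds break, C6-C1 and O7-C8, and they lie opposite each other in the ring. The two remaining ring bonds stay in place and each gains a bond order. C6-C8 rises to a double bond: this gives the ketene, in which C8 keeps its carbonyl oxygen and C6 keeps its two hydrogens. C1-O7 rises to a double bond: this gives the new carbonyl group of the keto ester. All four ring bonds are therefore involved in the change.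

The substituents travel with their atoms. The methyl group and the tert-butyl ester group remain on C1, which has three neighbours in the product, and the ester carbonyl now stands directly beside the C1-O7 double bond. The whole of the ester group, the methyl group and the carbonyl oxygen on C8 are spectators as drawn, with their bonds the same on both sides of the arrow.

Counted from the minimum at the reactant end of the path, the energies are electronic, at B3LYP-D3(BJ)/def2-SVP in the gas phase; how far a bond has come is measured by the share made of its change in Wiberg bond order from end to end of the path. This step's barrier is 53.1 kcal/mol and its reaction energy +24.0 kcal/mol. The saddle point has C6-C1 at 2.31 Å (bond order 0.32) and O7-C8 at 1.74 Å (bond order 0.47). There the two breaking bonds have come 61% of their way on the mean; in its class, 143 steps computed alike, the median is 62% and eight of ten lie between 55% and 68%: this step lies inside that span. Of these steps the half with a reaction energy of +25.4 kcal/mol or under has its saddle points at a median of 57%, the other half at 65%: in this class the bonds have come less far at the saddle points of the less uphill steps; this step is of the less uphill half. Beside two other classes computed alike, from the most downhill on, each with its median reaction energy and the median of how far the bonds have come at its saddle points: an addition of a singlet carbene to an alkyne (a cyclopropene forms), 45 steps: -66.8 kcal/mol, 26%; a [2+2] cycloaddition of a ketene with a carbonyl compound to a beta-lactone, 342 steps: -30.7 kcal/mol, 34%; this step's class, 143 steps: +25.4 kcal/mol, 62%. In this step's class the bonds have come within 7 points of the class's median in eight of ten or more of the steps: so much to allow for on a next step of the class; less far the less uphill that next step is.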